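Two bonds have to be made in `O=C1CC[N+:5](=[CH2:2])[N-:4]1.N#CC[CH:6]=[CH2:7]>>N#CC[C@@H:6]1[CH2:2][N:5]2CCC(=O)[N:4]2[CH2:7]1`, C2-C6 and N4-C7, and the double bonds C2-N5 and C6-C7 each drop to a single bond. As drawn, from left to right, this step is a 1,3-dipolar cycloaddition of an azomethine imine to an alkene. The azomethine imine is a five-membered ring of two adjacent nitrogens, a carbonyl carbon and two methylene carbons, with an exocyclic methylene group on one nitrogen. That nitrogen is N5, with the formal positive charge and the double bond to C2; N4, bonded to N5 and to the carbonyl carbon, has the formal negative charge. The alkene is terminal: C7 carries two hydrogens, and C6 carries one hydrogen and the cyanomethyl group. The product is one neutral molecule, two five-membered rings that share a nitrogen-nitrogen bond. In it, the substituted alkene carbon C6 is bonded to C2, and the terminal carbon C7 is bonded to N4. C6 has C2, C7 and the cyanomethyl carbon as its carbon neighbours, and the drawing gives it a defined configuration. N4 has the carbonyl carbon, N5 and C7 as neighbours, and N5 has C2, N4 and a ring methylene carbon, each through a single bond. By reaction energy is meant the difference between the separate, relaxed molecules of the two sides; the comparison is of electronic energies in the gas phase; both levels are run on one set of geometries, from B3LYP-D3(BJ)/def2-SVP. This step's reaction energy is -42.9 kcal/mol at B3LYP-D3(BJ)/def2-SVP and -44.9 kcal/mol at ωB97M-V/def2-TZVP; that is a shift of -2.0 kcal/mol. In this class, with 494 steps counted, the shift has a median of -2.0 kcal/mol, eight of ten from -2.9 kcal/mol to -0.6 kcal/mol; among those counted, this step lies inside that span. On a further step of the class, take 2.0 kcal/mol off its reaction energy at B3LYP-D3(BJ)/def2-SVP to estimate the one at ωB97M-V/def2-TZVP; 1.4 kcal/mol is the margin, as far as that span reaches from the median; the margin is on the shift between the two levels alone, not on how accurate either level is; the margin, 1.4 kcal/mol, is more than half of the median's 2.0 kcal/mol: the rule tells which way the reaction energy shifts rather than by how much. Worked on this step, -42.9 kcal/mol less 2.0 kcal/mol makes -44.9 kcal/mol: the value at ωB97M-V/def2-TZVP, to the tenth; taken over unchanged, the value at B3LYP-D3(BJ)/def2-SVP would lie 2.0 kcal/mol from the one at ωB97M-V/def2-TZVP.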